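The methyl member: `C[C:6]([CH:8]=[CH2:1])=[CH2:9].O=C1OC[CH:3]=[CH:7]1>>C[C:6]1=[CH:8][CH2:1][C@H:3]2COC(=O)[C@H:7]2[CH2:9]1`

The acetoxy member: `CC(=O)O[C:6]([CH:8]=[CH2:1])=[CH2:9].O=C1OC[CH:3]=[CH:7]1>>CC(=O)O[C:6]1=[CH:8][CH2:1][C@H:3]2COC(=O)[C@H:7]2[CH2:9]1`

Taken from left to right as drawn, each of the two reactions is a Diels-Alder reaction.

A single group separates the two: the methyl member has a methyl group on C6, and the acetoxy member has an acetoxy group there, attached through its ester oxygen. On the left-hand side of each reaction stand two molecules. One is an open-chain diene whose four carbons run C1, C8, C6, C9, with double bonds between C1 and C8 and between C6 and C9. The other is a five-membered lactone with a double bond between C3 and C7, where C7 is the ring carbon attached to the carbonyl carbon. On the right-hand side of each stands one bicyclic lactone, in which a new six-membered ring, C1, C3, C7, C9, C6, C8, shares the C3-C7 bond with the lactone ring. The right-hand side has two bonds that the left-hand side lacks, C1-C3 and C9-C7. C1-C8, C6-C9 and C3-C7 each drops to a single bond, and C8-C6 rises to a double bond. The varied group thus sits on an atom whose bonds change: on the left-hand side on an inner carbon of the diene, on the right-hand side on a ring carbon double-bonded to C8. C6 belongs to neither new bond, and on each side it is bonded to C9, one end of C9-C7.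

Right-hand side less left-hand side, taken between the separate, relaxed molecules of the two sides: that is either member's reaction energy; a difference of 1.0 kcal/mol or less is too close to call; above that, the lower reaction energy is the more negative or less positive one; gas phase and electronic energy are common to the four reaction energies; at neither level is a structure relaxed again: reactants and products stand as optimised at B3LYP-D3(BJ)/def2-SVP. At B3LYP-D3(BJ)/def2-SVP, -44.7 kcal/mol is computed as the reaction energy of the methyl member, -45.3 kcal/mol as that of the acetoxy member; with a difference of 0.6 kcal/mol no lower member is named. Taken at B3LYP-D3(BJ)/def2-TZVP, the reaction energy is -36.0 kcal/mol in the methyl member's case and -37.7 kcal/mol in the acetoxy member's: a difference of 1.7 kcal/mol, and the acetoxy member lies lower. The acetoxy member's reaction energy less the methyl member's equals the energy of an exchange on paper, in which the acetoxy member's reaction runs forwards and the methyl member's backwards. As the level changes, the methyl member's reaction energy shifts by +8.7 kcal/mol, the acetoxy member's by +7.6 kcal/mol; that takes the difference from -0.6 kcal/mol to -1.7 kcal/mol: a change of 1.1 kcal/mol. For 3,580 counted pairs from 3,825 reactions of the class, one reaction energy shifts by 7.7 kcal/mol and a pair's difference by 0.4 kcal/mol (median sizes); in eight pairs out of ten the difference changes by 0.9 kcal/mol at most; a lower member is named at B3LYP-D3(BJ)/def2-SVP in 2,304 pairs; at B3LYP-D3(BJ)/def2-TZVP that member stays lower in 2,049, gives way in 27, and the call is too close in 228; the pairs counted for the class include this pair. If a further pair from the class is to be judged, the difference at B3LYP-D3(BJ)/def2-TZVP can be put equal to the one at B3LYP-D3(BJ)/def2-SVP, a rule that is off by 0.9 kcal/mol or less eight times out of ten; in 2,049 of the 2,304 ranked pairs the lower member stays the same; single reaction energies are shifted at least twice as much, 7.7 kcal/mol against 0.4 kcal/mol in the median; what is measured is the change of level, not the error of either level. Held against that rule, this pair's difference changes by 1.1 kcal/mol, outside the rule's 0.9 kcal/mol; at B3LYP-D3(BJ)/def2-SVP no lower member can be named, while at B3LYP-D3(BJ)/def2-TZVP the acetoxy member lies lower.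

How often such an estimate holds was counted on some computed cases of the class; for further cases it may hold less often.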